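The bonds to make and break come straight off the drawing: `C[C:7]#[N+:5][CH-:4]/[CH:3]=[C:6](/c1ccccc1F)[CH3:2]>>C/[CH:7]=[N:5]/[CH:4]=[CH:3]\[C:6](c1ccccc1F)=[CH2:2]`. H2-C7 forms. H2-C2 breaks. One bond made, one bond lost.

As drawn, from left to right, this step is a [1,6] shift of hydrogen from a methyl group, cis to the dipole on the far carbon of the vinyl group, to the nitrile carbon of a C-vinyl nitrile ylide, giving a 2-azatriene.

I read the atoms next. C2 is a methyl carbon on C6, and C6 also carries the fluorophenyl ring. C6 is double-bonded to C3, C3 is joined to C4, and C4 bears the formal negative charge beside the positive N5. C7 lies past N5 and has its own methyl group. H2 has to travel from C2 to C7. The skeleton changes with it. C2-C6 rises to a double bond. C6-C3 drops to a single bond. C3-C4 rises to a double bond. N5-C7 drops from a triple to a double bond. The product drawing has no formal charges left.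

That settles the structures. Now I need energies. Here the level is B3LYP-D3(BJ)/def2-SVP in the gas phase, energies are told in electronic energy and a barrier is measured from the reactant at its lowest located minimum, save where something else is named. The saddle point and the minima on both sides were optimised at B3LYP-D3(BJ)/def2-SVP, and each other level is a single point on those geometries. So I have three questions. How high is the barrier at each level? What reaction energy does each level give? How far does each other level stand from the geometry's own?

I begin with the barrier. The calculation assigns this saddle point a barrier of 13.1 kcal/mol at B3LYP-D3(BJ)/def2-SVP in the gas phase, in electronic energy, above the reactant at its lowest located minimum. I move to the first single point, which brings a barrier of 15.7 kcal/mol at B3LYP/def2-SVP//B3LYP-D3(BJ)/def2-SVP in the gas phase, in electronic energy, above the reactant at its lowest located minimum. The second single point has another functional and another basis set, and it brings a barrier of 13.8 kcal/mol at ωB97M-V/def2-TZVP//B3LYP-D3(BJ)/def2-SVP in the gas phase, in electronic energy, above the reactant at its lowest located minimum.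

Now I turn to the product end of the path. The geometry's own level assigns the step a reaction energy of -18.8 kcal/mol at B3LYP-D3(BJ)/def2-SVP in the gas phase, in electronic energy, between the reactant and the product, each at its lowest located minimum. Next comes a reaction energy of -13.7 kcal/mol at B3LYP/def2-SVP//B3LYP-D3(BJ)/def2-SVP in the gas phase, in electronic energy, between the reactant and the product, each at its lowest located minimum. The last entry is a reaction energy of -26.2 kcal/mol at ωB97M-V/def2-TZVP//B3LYP-D3(BJ)/def2-SVP in the gas phase, in electronic energy, between the reactant and the product, each at its lowest located minimum.

Back to the barrier for the last question, taking the levels in the same order. Set against B3LYP-D3(BJ)/def2-SVP, B3LYP/def2-SVP//B3LYP-D3(BJ)/def2-SVP raises the barrier, counted from the reactant at its lowest located minimum, by 2.6 kcal/mol; both barriers are in electronic energy in the gas phase. I finish with the remaining single point. Set against B3LYP-D3(BJ)/def2-SVP, ωB97M-V/def2-TZVP//B3LYP-D3(BJ)/def2-SVP moves the barrier, counted from the reactant at its lowest located minimum, by 0.7 kcal/mol: the two values count as about the same; both barriers are in electronic energy in the gas phase.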